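`CC[C:9]1=[C:5](F)[C:6](=[O:8])[C:1](=[O:2])[O:10]1>>CC[C:9]([C:5](F)=[C:6]=[O:8])=[O:10].[C-:1]#[O+:2]`

`Fc1ccc([C:9]2=[C:5](F)[C:6](=[O:8])[C:1](=[O:2])[O:10]2)cc1>>[O+:2]#[C-:1].Fc1ccc([C:9](=[O:10])[C:5](F)=[C:6]=[O:8])cc1`

Read from left to right, both reactions drawn here are of one class: each is a loss of carbon monoxide from a furan-2,3-dione to an alpha-oxoketene.

The single change between the two structures is the group on C9: an ethyl group in the ethyl member, a 4-fluorophenyl group in the 4-fluorophenyl member. The rest of the drawing is common to both. Each reactant is a five-membered ring of O10, C1, C6, C5 and C9, with O10 as its one ring oxygen. C1 and C6 are adjacent carbonyl carbons, bearing O2 and O8 respectively, and C1 is also bonded to O10. C5 carries a fluorine atom and is joined to C9 by the ring's carbon-carbon double bond. In both members two bonds break, O10-C1 and C1-C6, and no new bond forms between atoms that were apart. C1 departs with O2 as carbon monoxide, C1-O2 rising to a triple bond, and the ring opens to a chain. O10 stays on C9, and O10-C9 rises to a double bond, which makes C9 a ketone carbon. C5-C9 drops to a single bond. C6-C5 rises to a double bond, and C6, still bearing O8, becomes the carbonyl carbon of the ketene unit. The changed group sits on C9, which is an end of neither breaking bond: C9 is the direct neighbour of O10, an end of O10-C1, and stands two bonds from C1. In the open-chain product, the ethyl or 4-fluorophenyl group remains on the ketone carbon C9, and the fluorine atom remains on C5.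

Every barrier below is an electronic energy in the gas phase; either member's barrier starts from the reactant at its lowest located minimum; no structure is optimised anew for either level: the geometries are those of B3LYP-D3(BJ)/def2-SVP; no lower barrier is named where the two lie within 1.0 kcal/mol.

At M06-2X/def2-TZVP, the ethyl member has a barrier of 32.3 kcal/mol and the 4-fluorophenyl member one of 35.0 kcal/mol: the two lie 2.7 kcal/mol apart, and the ethyl member has the lower barrier.

At ωB97M-V/def2-TZVP one finds a barrier of 31.1 kcal/mol for the ethyl member and of 33.2 kcal/mol for the 4-fluorophenyl member, a gap of 2.1 kcal/mol with the ethyl member as the lower.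

With the change of level the ethyl member's barrier moves by -1.2 kcal/mol and the 4-fluorophenyl member's by -1.8 kcal/mol; the gap, the 4-fluorophenyl member's barrier less the ethyl member's, goes from +2.7 kcal/mol to +2.1 kcal/mol: a move of 0.6 kcal/mol.

Taking the counted pairs of the class together, 345 pairs of 238 reactions, barriers move by 1.2 kcal/mol in the median, gaps by 0.2 kcal/mol, each taken without its sign; in eight of ten pairs the gap moves by 0.6 kcal/mol at most; counted over the 196 pairs whose gap is called at M06-2X/def2-TZVP: the same order at ωB97M-V/def2-TZVP in 186, the other order in none, too close to call in 10; the count takes in this pair too.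

If a further pair of this class is in question, take the gap at M06-2X/def2-TZVP as the estimate of the gap at ωB97M-V/def2-TZVP, usually to within 0.6 kcal/mol; the barriers themselves move at least twice as far: 1.2 kcal/mol in the median against 0.2 kcal/mol; the 0.6 kcal/mol comes from the spread of the gaps' moves and says nothing of the error of either level.

For this pair the gap's move is 0.6 kcal/mol: within the 0.6 kcal/mol that covers eight cases of ten; and the order stands: the lower barrier is the ethyl member's at M06-2X/def2-TZVP and at ωB97M-V/def2-TZVP.

How often such an estimate holds was counted on some computed cases of the class; for further cases it may hold less often.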